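Two molecules stand on each side of the drawing, and the groups at their reacting atoms can be read directly from it: `[BH3-:4][NH3+:5].COC(C)(C)[CH:3]=[O:1]>>[BH2:4][NH2:5].COC(C)(C)[CH2:3][OH:1]`. As drawn, from left to right, this step is a transfer of two hydrogens from an amine borane to a carbonyl group. The left side holds the amine borane, in which N5 bears three hydrogens, H5 among them, and a formal positive charge, while B4 bears three hydrogens, H4 among them, and a formal negative charge. Its partner is an aldehyde: C3 carries one hydrogen and a double bond to O1, and the neighbouring carbon bears two methyl groups and a methoxy group. The right side holds an aminoborane, with two hydrogens each on B4 and N5 and no formal charges, and an alcohol. H5 passes from N5 to O1: H5-N5 breaks and H5-O1 forms. H4 passes from B4 to C3: B4-H4 breaks and H4-C3 forms. C3-O1 drops to a single bond. In the alcohol, C3 carries two hydrogens and O1 carries one. Each reaction energy is taken between the separate, relaxed molecules of the two sides; one set of geometries, optimised at B3LYP-D3(BJ)/def2-SVP, serves both levels; all energies are electronic energies in the gas phase. For this step the calculation gives a reaction energy of -28.5 kcal/mol at M06-2X/def2-TZVP and of -26.1 kcal/mol at ωB97M-V/def2-TZVP, a shift of +2.4 kcal/mol. Among the 296 steps counted for this class, the shift has its median at +2.3 kcal/mol; +2.0 kcal/mol to +2.7 kcal/mol holds eight of ten; among those counted, this step lies inside that span. For a further step of this class, add 2.3 kcal/mol to the value at M06-2X/def2-TZVP, and the result estimates that step's reaction energy at ωB97M-V/def2-TZVP, allowing 0.4 kcal/mol, that span's farthest reach from its median; such a margin covers the move from one level to the other and says nothing of the error left at the second. Applied to this step, the rule turns -28.5 kcal/mol into -26.2 kcal/mol (plus 2.3 kcal/mol); the value computed at ωB97M-V/def2-TZVP is -26.1 kcal/mol; the two values lie 0.1 kcal/mol apart, inside the margin.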